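`C=C/[CH:9]=[N+:4](\C)[CH2-:8].CO[C:7]#[CH:2]`

The single change between the two reactions is the group on C7 of the alkyne: the methoxy member carries a methoxy group there, and the bromo member a bromo group. The methoxy member is drawn as `C=C/[CH:9]=[N+:4](\C)[CH2-:8].CO[C:7]#[CH:2]>>C=C[C@H:9]1[N:4](C)[CH2:8][CH:2]=[C:7]1OC`, and the bromo member as `C=C/[CH:9]=[N+:4](\C)[CH2-:8].Br[C:7]#[CH:2]>>C=C[C@@H:9]1[N:4](C)[CH2:8][CH:2]=[C:7]1Br`. The partner `C=C/[CH:9]=[N+:4](/[CH2-:8])C` is common to both. It carries a vinyl group on C9, a methyl group on N4 and a methylene end at C8, with a formal positive charge on N4 and a formal negative charge on C8. Two bonds form, C9-C7 and C8-C2, and they close a ring of five atoms: C9, N4, C8, C2 and C7. C9-N4 drops to a single bond, and the drawn triple bond C7-C2 stands as a double bond in the product. The varied group sits directly on a reacting atom: C7 is one end of the new bond C9-C7. C2, one end of the new bond C8-C2, carries a hydrogen and is joined to C7.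

What does exchanging the group do to the barrier? Does the bond at C7 respond at the transition state, and does the bond one atom removed from the group respond as well? How evenly do the two new bonds form in each member, and where does each reaction end?

The level is ωB97M-V/def2-TZVP//B3LYP-D3(BJ)/def2-SVP in the gas phase, the energies are given in electronic energy and a barrier is counted from the separated molecules, unless something else is named. In the calculation, going from the methoxy member to the bromo member lowers the barrier in electronic energy above the separated molecules at ωB97M-V/def2-TZVP//B3LYP-D3(BJ)/def2-SVP in the gas phase by 1.7 kcal/mol, from 0.6 kcal/mol to -1.1 kcal/mol.

For the progress of the bonds, by bond order is meant the Wiberg bond order in the IAO basis, at B3LYP-D3(BJ)/def2-SVP. At the transition state the reacting atoms form a ring of five atoms in each member, and the transition state is early in both members. Attention goes now to the new bond on the carbon that bears the group. In the optimised structures, C9-C7 at the transition state of the methoxy member, 2.48 Å, is shorter than that bond at the transition state of the bromo member, 2.67 Å. And the new bond at the other end of the ring, on the carbon that carries the hydrogen? The two members are about the same in the C8-C2 distance and the mean share of their change in bond order that the two forming bonds have made, all at the transition state.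

Within each member, the two distances can be set side by side. C8-C2 at the transition state of the methoxy member, 2.53 Å, is longer than C9-C7, 2.48 Å, while C8-C2 at the transition state of the bromo member, 2.53 Å, is shorter than C9-C7, 2.67 Å. Which of the two new bonds has come further in each member? C8-C2 and C9-C7 are about equally far along at the transition state of the methoxy member, and at the transition state of the bromo member, C8-C2 and C9-C7 are about equally far along. How evenly do the two bonds change? The synchronicity at the transition state of the bromo member, 0.86, is smaller than that at the transition state of the methoxy member, 0.95.

At the end of the step stands the new ring, and the reaction energy in electronic energy between the separate, relaxed molecules of the two sides at ωB97M-V/def2-TZVP//B3LYP-D3(BJ)/def2-SVP in the gas phase for the methoxy member, -93.7 kcal/mol, is lower than that for the bromo member, -90.6 kcal/mol. A further pair of barrier values completes the energies: the barrier in electronic energy above the separated molecules at B3LYP-D3(BJ)/def2-SVP in the gas phase for the bromo member, -3.1 kcal/mol, is lower than that for the methoxy member, -0.6 kcal/mol.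

Does the barrier go along with the C9-C7 distance at the transition state?

In this pair the lower barrier in electronic energy above the separated molecules at ωB97M-V/def2-TZVP//B3LYP-D3(BJ)/def2-SVP in the gas phase goes with the longer C9-C7 distance at the transition state.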